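Own notes on one step, read straight from the drawing. The step as drawn: `CC(=O)c1ccc([C@:5]2(C)[CH2:4][C:1](=O)[O:8]2)cc1>>CC(=O)c1ccc([C:5](C)=[CH2:4])cc1.O=[C:1]=[O:8]`. C5 carries a methyl group and a benzene ring, and that benzene ring has an acetyl group para to C5. C5 has no hydrogen; its other two partners are the methylene carbon C4 and the ring oxygen O8. C4 links C5 to C1, and C1 is the lactone carbonyl carbon, bearing a carbonyl oxygen outside the ring as well as O8. The reactant also has a stereo mark at C5.

As drawn, from left to right, this step is a loss of carbon dioxide from a beta-lactone ([2+2] cycloreversion to an alkene).

The left side is a single molecule, the beta-lactone `CC(=O)c1ccc([C@:5]2(C)[CH2:4][C:1](=O)[O:8]2)cc1`, which holds a four-membered ring of three carbons and one oxygen. The right side is two molecules: the aryl alkene `[CH2:4]=[C:5](C)c1ccc(C(C)=O)cc1` and carbon dioxide, `O=[C:1]=[O:8]`. Two bonds break, C4-C1 and C5-O8. No bond appears between atoms that were unbonded on the left. Instead, C4-C5 rises to a double bond, and O8-C1 rises to a double bond. On the product side, C5 is an alkene carbon bearing the methyl group and the aryl ring, with no stereo mark, and C4 is the methylene end of the alkene. The carbon dioxide is built from C1, O8 and the lactone's carbonyl oxygen, with C1 now doubly bonded to each oxygen.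

The comparison is of electronic energies in the gas phase; the geometries come from B3LYP-D3(BJ)/def2-SVP and stay the same at both levels; reaction energies are differences between the separate, relaxed molecules of the two sides. This step's reaction energy reads -12.7 kcal/mol at B3LYP/def2-SVP and -8.7 kcal/mol at B3LYP-D3(BJ)/def2-SVP, a shift of +4.0 kcal/mol. Within the class, over 172 counted steps, the median shift is +4.2 kcal/mol, with eight of ten between +3.4 kcal/mol and +4.8 kcal/mol; among those counted, this step lies inside that span. For a further step of this class, the estimate of the reaction energy at B3LYP-D3(BJ)/def2-SVP is the value at B3LYP/def2-SVP plus 4.2 kcal/mol; 0.8 kcal/mol is the margin (how far that span reaches from its median); what the margin covers is the shift's spread among the counted steps, not the error of either level. For this step the rule yields -12.7 kcal/mol plus 4.2 kcal/mol, that is -8.5 kcal/mol; the calculation at B3LYP-D3(BJ)/def2-SVP has -8.7 kcal/mol; the two values lie 0.2 kcal/mol apart, inside the margin.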